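Let us put both molecules on the board, `[CH:4]#[N+:6][S-:3]` and `[CH:2]#[C:8]C`, and look at what sits around the reacting atoms. In `[CH:4]#[N+:6][S-:3]`, C4 carries one hydrogen and is triple-bonded to N6, and N6 carries S3, with the positive formal charge on N6 and the negative one on S3. In `[CH:2]#[C:8]C`, the methyl group sits on C8, and C2, at the other end of the triple bond, carries one hydrogen. Now we draw the product, `C[c:8]1[cH:2][cH:4][n:6][s:3]1`. It is a five-membered ring, and the methyl group stands on C8, right next to S3. Reading across the arrow, we see that C4-C2 forms and S3-C8 forms.

The saddle point of this step was located at B3LYP-D3(BJ)/def2-SVP, and the minima on both sides were optimised there too. Every other level we consider is a single point on those same structures. How high does the saddle point stand over the separated molecules? What happens to that figure when we keep the structures and change the level? And what is the energy of the whole step?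

Barriers are counted from the separated molecules; unless something else is named they are given in electronic energy, in the gas phase, at B3LYP-D3(BJ)/def2-SVP.

We keep the structures, change the level, and write down the shifts.

Going from B3LYP-D3(BJ)/def2-SVP to M06-2X/6-31G(d)//B3LYP-D3(BJ)/def2-SVP, in electronic energy in the gas phase, raises the barrier, counted from the separated molecules, by 3.4 kcal/mol.

The next line on the board belongs to the other single point.

Going from B3LYP-D3(BJ)/def2-SVP to ωB97X-D/6-311+G(d,p)//B3LYP-D3(BJ)/def2-SVP, in electronic energy in the gas phase, raises the barrier, counted from the separated molecules, by 5.2 kcal/mol.

With the shifts written down, we turn to the barriers themselves, in the same order of levels.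

With the saddle point and the minima on both sides kept as optimised at B3LYP-D3(BJ)/def2-SVP, the barrier in electronic energy above the separated molecules in the gas phase comes to 7.0 kcal/mol at B3LYP-D3(BJ)/def2-SVP, 10.4 kcal/mol at M06-2X/6-31G(d) and 12.3 kcal/mol at ωB97X-D/6-311+G(d,p).

That leaves the energy of the whole step, which we take in the same order. We start a new column with a reaction energy in electronic energy between the separate, relaxed molecules of the two sides at B3LYP-D3(BJ)/def2-SVP in the gas phase that comes to -83.6 kcal/mol. Under it we write a reaction energy in electronic energy between the separate, relaxed molecules of the two sides at M06-2X/6-31G(d)//B3LYP-D3(BJ)/def2-SVP in the gas phase that comes to -86.2 kcal/mol. The column closes with a reaction energy in electronic energy between the separate, relaxed molecules of the two sides at ωB97X-D/6-311+G(d,p)//B3LYP-D3(BJ)/def2-SVP in the gas phase that comes to -85.1 kcal/mol.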